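Which bonds are made and broken in `O=[c:7]1[o:8][n:6][c:2]([CH2:9]c2ccc(-c3cccc(F)c3)cc2)[o:4]1>>O=[C:7]=[O:8].Fc1cccc(-c2ccc([CH2:9][N:6]=[C:2]=[O:4])cc2)c1`, and what sits at the reacting atoms?

The step drawn here, read from left to right, is a loss of carbon dioxide from a dioxazolone to an isocyanate (the Lossen type).

One bond has to be made, C9-N6, and three have to be broken: C9-C2, N6-O8 and C7-O4. The reactant is a five-membered heterocycle with two oxygens, one nitrogen and two carbons in its ring. The ring atoms in sequence are C7, O8, N6, C2 and O4, and O4 is bonded back to C7. C7 carries a carbonyl oxygen outside the ring, an atom without a label. N6 and C2 are joined by a double bond as drawn. The one substituent on the ring stands on C2: the methylene carbon C9. C9 bears two hydrogens and a benzene ring; para to C9 on that ring stands a second benzene ring, with a fluorine meta to the bond between the two rings.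

Two molecules stand on the product side. One is carbon dioxide, `O=[C:7]=[O:8]`, built from C7, its carbonyl oxygen and O8; in it, O8-C7 rises to a double bond. The other is the isocyanate `Fc1cccc(-c2ccc([CH2:9][N:6]=[C:2]=[O:4])cc2)c1`, with the chain C9, N6, C2, O4. In that chain, C2-O4 rises to a double bond, and C2 has N6 and O4 as its two neighbours. C9 passes from C2 to N6, and N6 has C9 as its single-bonded neighbour in the place of O8.

The two levels differ in how the energy is computed, not in the structures: the geometries are those of B3LYP-D3(BJ)/def2-SVP; reaction energies are differences between the separate, relaxed molecules of the two sides; electronic energies in the gas phase are used throughout.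

For this step the calculation gives a reaction energy of -37.0 kcal/mol at M06-2X/def2-TZVP and of -35.2 kcal/mol at ωB97M-V/def2-TZVP: a shift of +1.8 kcal/mol.

For this class (256 counted steps), the shift has a median of +1.6 kcal/mol, eight of ten from +1.4 kcal/mol to +1.9 kcal/mol; among those counted, this step lies inside that span.

On a further step of the class, add 1.6 kcal/mol to the value at M06-2X/def2-TZVP, and the result estimates that step's reaction energy at ωB97M-V/def2-TZVP, allowing 0.3 kcal/mol, that span's farthest reach from its median; the margin is on the shift between the two levels alone, not on how accurate either level is.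

On this step: -37.0 kcal/mol plus 1.6 kcal/mol gives -35.4 kcal/mol; the calculation at ωB97M-V/def2-TZVP has -35.2 kcal/mol, 0.2 kcal/mol away, inside the margin.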